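Take the reaction as drawn, `COC[NH2+:3][BH3-:8].C[N:7]=[CH2:5]>>COC[NH:3][BH2:8].C[NH:7][CH3:5]`, and you can start with the groups on the reacting atoms. The step drawn here, read from left to right, is a transfer of two hydrogens from an amine borane to an imine. What do you find on N3? It bears a methoxymethyl group, H3, a second hydrogen and B8, and it carries the formal plus charge. B8 carries the formal minus charge and bears H8 and two further hydrogens. And on the other molecule? N7 bears a methyl group and is double-bonded to C5, a methylene end. Which bonds change? N3-H3 breaks and H3-N7 forms; B8-H8 breaks and H8-C5 forms; C5-N7 drops to a single bond. What do you have at the end? Two neutral molecules: `C[NH:7][CH3:5]`, where C5 is now a methyl carbon, and `[BH2:8][NH:3]COC`, where N3 bears one hydrogen and B8 bears two. Barriers from the separated molecules, in electronic energy, in the gas phase, on geometries optimised at B3LYP-D3(BJ)/def2-SVP. From B3LYP-D3(BJ)/def2-SVP to ωB97M-V/def2-TZVP this step's barrier goes from 5.4 kcal/mol to 13.9 kcal/mol: by +8.5 kcal/mol. In its class 122 steps are computed alike, median move +7.8 kcal/mol; eight of ten are found in the span from +6.9 kcal/mol to +8.8 kcal/mol: this step lies inside that span. Take the barrier at B3LYP-D3(BJ)/def2-SVP of a next step computed alike and add the median of its class; the barrier at ωB97M-V/def2-TZVP should lie within 1.0 kcal/mol of that: eight of ten or more of the steps counted came within the allowance. If nothing is added, this step's barrier at B3LYP-D3(BJ)/def2-SVP is 8.5 kcal/mol off the one at ωB97M-V/def2-TZVP; the sum comes to 13.2 kcal/mol with the median, 0.7 kcal/mol away: within the allowance. This step belongs to the 122 steps counted.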